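Which bonds are made and which are broken in the step `[BH3-:3][NH3+:7].CCC[N:4]=[CH2:5]>>[BH2:3][NH2:7].CCC[NH:4][CH3:5]`, and what is each molecule on its two sides? The step drawn here, read from left to right, is a transfer of two hydrogens from an amine borane to an imine. H7-N4 and H3-C5 are the two new bonds, and H7-N7 and B3-H3 are the two that are lost. On the left, the amine borane has B3 carrying three hydrogens, H3 among them, and joined to N7, which also carries three hydrogens, H7 among them; B3 bears a formal negative charge and N7 a formal positive one. The imine has a propyl group on N4, which bears no hydrogen, and C5 is its methylene end, doubly bonded to N4. H7 passes from N7 to N4, and H3 passes from B3 to C5. C5-N4 drops to a single bond. On the right, N4 carries the former H7, the propyl group and C5, now a methyl group: this amine is methylpropylamine. The other product is aminoborane, uncharged as drawn, with two hydrogens each on B3 and N7. All energies are electronic energies in the gas phase; each reaction energy is taken between the separate, relaxed molecules of the two sides; both levels are run on one set of geometries, from B3LYP-D3(BJ)/def2-SVP. This step's reaction energy is -30.9 kcal/mol at B3LYP-D3(BJ)/def2-SVP and -30.0 kcal/mol at B3LYP-D3(BJ)/def2-TZVP: the reaction energy shifts by +0.9 kcal/mol. In this class, with 127 steps counted, shifts run from +0.5 kcal/mol to +1.8 kcal/mol in eight cases of ten, with a median of +1.1 kcal/mol; this step, one of those counted, lies inside that span. Given a further step of the class, the reaction energy at B3LYP-D3(BJ)/def2-TZVP is estimated as the one at B3LYP-D3(BJ)/def2-SVP plus 1.1 kcal/mol, give or take 0.7 kcal/mol, as far as that span reaches from the median; such a margin covers the move from one level to the other and says nothing of the error left at the second. On this step: -30.9 kcal/mol plus 1.1 kcal/mol gives -29.8 kcal/mol; at B3LYP-D3(BJ)/def2-TZVP the calculation gives -30.0 kcal/mol; 0.2 kcal/mol apart, inside the margin.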